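Start with the drawing, a ring of four carbon atoms: `CC[C@@H:9]1[C:7](=O)[CH:1]=[C:3]1c1ccccc1`. C9 carries an ethyl group and one hydrogen. Its neighbour C7 is the carbonyl carbon, C1 carries one hydrogen, and C3 carries the phenyl group. C3 and C9 are joined, closing the ring, and the phenyl group therefore stands right next to one end of the bond that matters here. The whole change is `CC[C@@H:9]1[C:7](=O)[CH:1]=[C:3]1c1ccccc1>>CC/[CH:9]=[C:3](\c1ccccc1)[CH:1]=[C:7]=O`. As drawn, from left to right, this step is an electrocyclic ring opening of a cyclobutenone to a vinylketene. One bond breaks, C7-C9, and no new bond forms between separate atoms. In the same step C7-C1 rises to a double bond, C3-C9 rises to a double bond, and C1-C3 drops to a single bond. The bond orders are of Wiberg's kind, in the IAO basis and the charges are IAO charges, at B3LYP-D3(BJ)/def2-SVP.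

How far has C7-C9 stretched at the saddle point? How far have the three neighbouring bonds moved by then? Does charge gather at either end of the breaking bond? And how high is the climb?

The optimised structures take the breaking bond from C7-C9 at 1.57 Å at the reactant end of the path to C7-C9 at 2.11 Å at the transition state. That stretched bond keeps a bond order of 0.43 for C7-C9. C7-C9 has covered 56% of the way to its product bond order. Around the ring, the same structure has a bond order of 1.36 for C7-C1, a bond order of 1.29 for C3-C9 and a bond order of 1.34 for C1-C3. This is a central transition state, and the path runs in one stage.

Now the two ends of the breaking bond. At the carbonyl end, the calculation places a charge of 0.37 e on C7 at the reactant end of the path beside a charge of 0.38 e on C7 at the transition state. At the ethyl-bearing end, the pair is a charge of -0.16 e on C9 at the reactant end of the path and a charge of -0.21 e on C9 at the transition state.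

That leaves the energy. Unless something else is named, an energy here is an electronic energy at ωB97M-V/def2-TZVP on geometries from B3LYP-D3(BJ)/def2-SVP in the gas phase, and a barrier is counted from the reactant at its lowest located minimum. The climb comes out as a 28.8 kcal/mol barrier at ωB97M-V/def2-TZVP//B3LYP-D3(BJ)/def2-SVP in the gas phase, in electronic energy, above the reactant at its lowest located minimum. What happens once a surrounding medium is switched on? The barrier, counted from the reactant at its lowest located minimum, rises by 1.3 kcal/mol on the way from the gas phase into the SMD (solvation model based on density) continuum model of toluene, at B3LYP-D3(BJ)/def2-SVP, in electronic energy. The polar case is next: the barrier, counted from the reactant at its lowest located minimum, rises by 2.3 kcal/mol on the way from the gas phase into the SMD (solvation model based on density) continuum model of acetonitrile, at B3LYP-D3(BJ)/def2-SVP, in electronic energy. Where does the step end? The open-chain product lies at a reaction energy of 2.7 kcal/mol at ωB97M-V/def2-TZVP//B3LYP-D3(BJ)/def2-SVP in the gas phase, in electronic energy, between the reactant and the product, each at its lowest located minimum.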